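In `CS/[CH:6]=[CH:3]/[CH:4]=[CH2:8].C[C:7]#[C:1]C#N>>CS[C@H:6]1[CH:3]=[CH:4][CH2:8][C:1](C#N)=[C:7]1C` the bonds to be made are C8-C1 and C6-C7, and no bond is drawn as broken. C8 is the methylene end of the diene `[CH2:8]=[CH:4]/[CH:3]=[CH:6]/SC`, and C6 is its other end, the carbon that carries the methylthio group. In the alkyne `C[C:7]#[C:1]C#N`, C1 carries the cyano group and C7 the methyl group. The drawing shows further changes: C8-C4 drops to a single bond, C3-C6 drops to a single bond, C4-C3 rises to a double bond, and the triple bond C1-C7 becomes a double bond. The drawn product `CS[C@H:6]1[CH:3]=[CH:4][CH2:8][C:1](C#N)=[C:7]1C` holds a six-membered ring through C6, C3, C4, C8, C1 and C7. The step drawn here, read from left to right, is a Diels-Alder reaction with an alkyne as the dienophile.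

The saddle point of this step and the minima on both sides were optimised at B3LYP-D3(BJ)/def2-SVP, in the gas phase; every other level named below is a single point on those geometries. At the saddle point the reacting atoms form a ring of six atoms. How high does the saddle point stand above the two separated molecules? How far does that figure differ from one level to the next? And what does the reaction energy come to at each level?

Unless something else is named, barriers are counted from the separated molecules and given in electronic energy, in the gas phase, at B3LYP-D3(BJ)/def2-SVP. The optimisation level itself yields a barrier of 16.5 kcal/mol at B3LYP-D3(BJ)/def2-SVP in the gas phase, in electronic energy, above the separated molecules. A first single point, on the same basis set, comes with a barrier of 27.1 kcal/mol at B3LYP/def2-SVP//B3LYP-D3(BJ)/def2-SVP in the gas phase, in electronic energy, above the separated molecules. The next, again on that basis set, brings a barrier of 14.8 kcal/mol at PBE0-D3(BJ)/def2-SVP//B3LYP-D3(BJ)/def2-SVP in the gas phase, in electronic energy, above the separated molecules. Two single points then use one functional with two basis sets. The first of them gives a barrier of 20.7 kcal/mol at M06-2X/6-311+G(d,p)//B3LYP-D3(BJ)/def2-SVP in the gas phase, in electronic energy, above the separated molecules. The second gives a barrier of 22.4 kcal/mol at M06-2X/def2-TZVP//B3LYP-D3(BJ)/def2-SVP in the gas phase, in electronic energy, above the separated molecules. The remaining single point gives a barrier of 22.5 kcal/mol at ωB97X-D/6-311+G(d,p)//B3LYP-D3(BJ)/def2-SVP in the gas phase, in electronic energy, above the separated molecules.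

Now the far end of the step, the product with its new ring. The optimisation level yields a reaction energy of -63.8 kcal/mol at B3LYP-D3(BJ)/def2-SVP in the gas phase, in electronic energy, between the separate, relaxed molecules of the two sides. The single points, in the same order, open with a reaction energy of -52.0 kcal/mol at B3LYP/def2-SVP//B3LYP-D3(BJ)/def2-SVP in the gas phase, in electronic energy, between the separate, relaxed molecules of the two sides. Next comes a reaction energy of -73.6 kcal/mol at PBE0-D3(BJ)/def2-SVP//B3LYP-D3(BJ)/def2-SVP in the gas phase, in electronic energy, between the separate, relaxed molecules of the two sides. The pair with the two basis sets gives a reaction energy of -63.7 kcal/mol at M06-2X/6-311+G(d,p)//B3LYP-D3(BJ)/def2-SVP in the gas phase, in electronic energy, between the separate, relaxed molecules of the two sides and a reaction energy of -60.7 kcal/mol at M06-2X/def2-TZVP//B3LYP-D3(BJ)/def2-SVP in the gas phase, in electronic energy, between the separate, relaxed molecules of the two sides. The remaining single point gives a reaction energy of -65.5 kcal/mol at ωB97X-D/6-311+G(d,p)//B3LYP-D3(BJ)/def2-SVP in the gas phase, in electronic energy, between the separate, relaxed molecules of the two sides.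

What separates each barrier from the one at the optimisation level? The dispersion term has its own entry: at B3LYP-D3(BJ)/def2-SVP, in electronic energy, the D3(BJ) dispersion term lowers the barrier, counted from the separated molecules, by 10.6 kcal/mol. For the next single point, from B3LYP-D3(BJ)/def2-SVP to PBE0-D3(BJ)/def2-SVP//B3LYP-D3(BJ)/def2-SVP the barrier, counted from the separated molecules, falls by 1.7 kcal/mol; both barriers are in electronic energy in the gas phase. For the first of the pair, from B3LYP-D3(BJ)/def2-SVP to M06-2X/6-311+G(d,p)//B3LYP-D3(BJ)/def2-SVP the barrier, counted from the separated molecules, rises by 4.2 kcal/mol; both barriers are in electronic energy in the gas phase. For the second of the pair, from B3LYP-D3(BJ)/def2-SVP to M06-2X/def2-TZVP//B3LYP-D3(BJ)/def2-SVP the barrier, counted from the separated molecules, rises by 5.9 kcal/mol; both barriers are in electronic energy in the gas phase. And for the remaining single point, from B3LYP-D3(BJ)/def2-SVP to ωB97X-D/6-311+G(d,p)//B3LYP-D3(BJ)/def2-SVP the barrier, counted from the separated molecules, rises by 6.0 kcal/mol; both barriers are in electronic energy in the gas phase.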